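`CC(=O)O[C@@:6](C)([CH2:4][CH:7]=[CH2:1])[CH:9]=[CH2:2]`

I start with the bonds. C1-C2 forms. C4-C6 breaks. That is what I read from `CC(=O)O[C@@:6](C)([CH2:4][CH:7]=[CH2:1])[CH:9]=[CH2:2]>>CC(=O)O/[C:6](C)=[CH:9]\[CH2:2][CH2:1][CH:7]=[CH2:4]`.

Now the connections. C6 carries the acetate oxygen, a methyl group, the C4 methylene and the vinyl carbon C9. C4 is joined to C7, and C7 to the terminal C1. C9 is joined to the terminal C2. I trace the loop: C1, C7, C4, C6, C9, C2, and back to C1 through the new bond. Six atoms. The reacting atoms form a ring of six at the transition state, and its shape is a boat.

The other four bonds shift with it. C7-C4 rises to a double bond. C6-C9 rises to a double bond. C1-C7 drops to a single bond. C9-C2 drops to a single bond. The acetate stays on C6 throughout and ends on an alkene carbon.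

How high is the saddle point? And which number do I mean when I say barrier? I fix the convention: the level is ωB97M-V/def2-TZVP//B3LYP-D3(BJ)/def2-SVP in the gas phase and the energies are given in electronic energy, unless something else is named; a barrier is counted from the reactant at its lowest located minimum.

For the bare climb, the calculation finds a 48.6 kcal/mol barrier in electronic energy above the reactant at its lowest located minimum at ωB97M-V/def2-TZVP//B3LYP-D3(BJ)/def2-SVP in the gas phase.

Next I add the zero-point energy. With it I get a 47.1 kcal/mol barrier in electronic energy with zero-point energy above the reactant at its lowest located minimum at ωB97M-V/def2-TZVP//B3LYP-D3(BJ)/def2-SVP in the gas phase.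

Then enthalpy. The enthalpy of activation is the difference in heat content between the transition state and the reactant, thermal terms included. Here going from electronic energy to enthalpy at B3LYP-D3(BJ)/def2-SVP in the gas phase lowers the barrier, counted from the reactant at its lowest located minimum, by 1.8 kcal/mol. The resulting value is a 46.8 kcal/mol barrier in enthalpy above the reactant at its lowest located minimum at ωB97M-V/def2-TZVP//B3LYP-D3(BJ)/def2-SVP in the gas phase.

On to free energy. The harmonic treatment yields a 47.3 kcal/mol barrier in free energy (harmonic, 1 atm) above the reactant at its lowest located minimum at ωB97M-V/def2-TZVP//B3LYP-D3(BJ)/def2-SVP in the gas phase.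

What does the standard state do? Computed for the other one, I have a 47.3 kcal/mol barrier in free energy (harmonic, 1 M) above the reactant at its lowest located minimum at ωB97M-V/def2-TZVP//B3LYP-D3(BJ)/def2-SVP in the gas phase.

What about the low modes? Treated after Grimme, going from electronic energy to free energy (low modes after Grimme, 1 atm) at B3LYP-D3(BJ)/def2-SVP in the gas phase lowers the barrier, counted from the reactant at its lowest located minimum, by 1.2 kcal/mol. The same saddle point then stands as a 47.5 kcal/mol barrier in free energy (low modes after Grimme, 1 atm) above the reactant at its lowest located minimum at ωB97M-V/def2-TZVP//B3LYP-D3(BJ)/def2-SVP in the gas phase.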